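What sits on and next to the reacting atoms of `N#Cc1ccc(/[C:6]([CH:1]=[CH2:7])=[CH:5]/[CH:3]=[C:8]=O)cc1>>N#Cc1ccc([C:6]2=[CH:1][CH2:7][C:8](=O)[CH:3]=[CH:5]2)cc1`? As drawn, from left to right, this step is a six-electron ring closure of a dienylketene to a cyclohexa-2,4-dienone.

On the left, C8 is the ketene carbon, doubly bonded to its oxygen and to C3. C7 is the methylene end of the vinyl group C1-C7, with two hydrogens on it. C1, the inner carbon of that vinyl group, is attached to C6. C6 carries no hydrogen, and its third partner is a phenyl ring with a cyano group para to C6. C3 and C5 carry one hydrogen each and form the link between C6 and the ketene group.

Which new bond appears? C8-C7 forms, joining the ketene carbon to the methylene end.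

What becomes of the bonds along the chain? C8-C3 drops to a single bond, C5-C6 drops to a single bond and C1-C7 drops to a single bond. C3-C5 rises to a double bond and C6-C1 rises to a double bond.

What stands on the right? The ring of `N#Cc1ccc([C:6]2=[CH:1][CH2:7][C:8](=O)[CH:3]=[CH:5]2)cc1` holds six carbon atoms. C8 is now a ketone carbon with C7 and C3 as its neighbours, C7 is a ring methylene, and C6, with the cyanophenyl group on it, stands opposite C8.

The structures are the gas-phase ones throughout, and a solvent model is laid on them in single-point calculations; the barriers told here are electronic energies, all at B3LYP-D3(BJ)/def2-SVP; as its zero a barrier has the minimum at the reactant end of the path. In the gas phase this step's barrier is 6.9 kcal/mol; in a conductor-like polarizable continuum model of toluene it is 6.6 kcal/mol: the change of medium shifts the barrier by -0.3 kcal/mol. Across the 67 steps counted in this class, the median shift of the barrier is -0.2 kcal/mol; eight of ten lie between -0.3 kcal/mol and -0.1 kcal/mol; this step, itself counted, lies at the lower edge of that span. Where a further step of this class comes in, its barrier in the gas phase less 0.2 kcal/mol stands for the one in the conductor-like model of toluene, the margin being 0.1 kcal/mol, the span's greatest distance from the median; the margin takes up the spread of the shift: how near a continuum model comes to a real solvent is another matter. This step's barrier by the rule is 6.9 kcal/mol less 0.2 kcal/mol, which is 6.7 kcal/mol; in the conductor-like model of toluene the calculation finds 6.6 kcal/mol, a distance of 0.1 kcal/mol, inside the margin; had nothing been taken off, 0.3 kcal/mol would lie between the two.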